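What can be read off the drawings comes before anything else. Each reactant, `C[C:8]1=[C:4](C(C)(C)C)[CH2:1][N:3]=[N:7][CH2:6]1` for the tert-butyl member and `C[C:8]1=[C:4](F)[CH2:1][N:3]=[N:7][CH2:6]1` for the fluoro member, is a six-membered ring. A double bond joins the two nitrogens, N3 and N7, and each of these carries a methylene carbon, C1 and C6. Across the ring stands the double bond C4-C8, with a methyl group on C8 and the group that varies on C4: tert-butyl in one member, fluoro in the other. That group sits on neither of the bonds that break, but C4 is joined to C1, the carbon of the breaking bond C1-N3. As drawn, C1-N3 breaks, C6-N7 breaks, C1-C4 rises to a double bond, C8-C6 rises to a double bond, N3-N7 rises to a triple bond and C4-C8 drops to a single bond, and the two nitrogens leave as a nitrogen molecule.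

What does the group on C4 do to the barrier? A drawing alone cannot say how high a barrier stands, so all it offers here is a forecast. From the structures one would expect the tert-butyl group and the methyl group on C8 to press on each other in the locked ring of the reactant. The forecaster reasoned that this pressure would ease once the ring began to loosen. The forecaster judged that the fluoro group would act through its electrons and would bring no lowering of the barrier. The forecaster concluded that the tert-butyl member would have the lower barrier, and it guessed a figure for the gap.

Unless something else is named, an energy here is an electronic energy at ωB97M-V/def2-TZVP on geometries from B3LYP-D3(BJ)/def2-SVP in the gas phase, and a barrier is counted from the reactant at its lowest located minimum. The blind forecast that the tert-butyl member would have the lower barrier does not hold: the barrier in electronic energy above the reactant at its lowest located minimum at ωB97M-V/def2-TZVP//B3LYP-D3(BJ)/def2-SVP in the gas phase for the fluoro member, 13.7 kcal/mol, is lower than that for the tert-butyl member, 15.5 kcal/mol. On the size of the difference, the blind forecast of 1.5 kcal/mol for the gap by which the tert-butyl member would lie below the other, both barriers taken in electronic energy above the reactant at its lowest located minimum at ωB97M-V/def2-TZVP//B3LYP-D3(BJ)/def2-SVP in the gas phase, came out 3.3 kcal/mol too large. How far apart do the two barriers stand? In the calculation, the barrier in electronic energy above the reactant at its lowest located minimum at ωB97M-V/def2-TZVP//B3LYP-D3(BJ)/def2-SVP in the gas phase of the tert-butyl member lies 1.8 kcal/mol above that of the fluoro member.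

What has to be known next is what the two transition states look like. The breaking bond beside the changed group is C1-N3, and its partner is C6-N7. Bond orders are Wiberg bond orders in the IAO basis and charges are IAO charges, at B3LYP-D3(BJ)/def2-SVP. Taken member by member, at the transition state of the tert-butyl member, C6-N7 and C1-N3 are about equally far along, and at the transition state of the fluoro member, C1-N3 and C6-N7 are about equally far along. Setting the members side by side, the two members are about the same in the share of its change in bond order that C1-N3 has made, the share of its change in bond order that C6-N7 has made, the charge on C6, the charge on N7 and the charge on N3, all at the transition state.

Where does the step end? The reaction energy in electronic energy between the separate, relaxed molecules of the two sides at ωB97M-V/def2-TZVP//B3LYP-D3(BJ)/def2-SVP in the gas phase for the fluoro member, -38.9 kcal/mol, is lower than that for the tert-butyl member, -36.4 kcal/mol. And how much hangs on the level of theory? In the calculation behind the geometries, the barrier in electronic energy above the reactant at its lowest located minimum at B3LYP-D3(BJ)/def2-SVP in the gas phase for the fluoro member, 10.7 kcal/mol, is lower than that for the tert-butyl member, 12.4 kcal/mol.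

One reacting atom has yet to be questioned: C1, joined directly to the carbon that carries the changed group. Its charge at the transition state is the number to ask for. The charge on C1 at the transition state of the tert-butyl member, -0.22 e, is more positive than that at the transition state of the fluoro member, -0.26 e. Does the charge on C1 go along with the barrier in this pair? In this pair the lower barrier in electronic energy above the reactant at its lowest located minimum at ωB97M-V/def2-TZVP//B3LYP-D3(BJ)/def2-SVP in the gas phase goes with the more negative charge on C1 at the transition state.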